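Look at the two molecules before anything else. In `CC(C)(C)[CH:3]=[N+:9]=[N-:5]` the carbon C3 carries a tert-butyl group and one hydrogen, and it is joined through N9 to the terminal nitrogen N5. In `CS[CH:4]=[CH2:2]` the carbon C4 bears a methylthio group, while C2 is a plain methylene end. What has to happen? C3-C4 forms and N5-C2 forms, and nothing is broken. The product `CS[C@@H]1CN=N[C@@H]1C(C)(C)C` is a ring of five atoms with the tert-butyl group and the methylthio group on neighbouring carbons.

What would you guess with no computer at hand? The forecaster reasoned that two pi bonds are traded for two sigma bonds, so that the reaction energy should be strongly negative. It thought the diazo compound a high-energy dipole to begin with. The forecaster judged both partners to be rich in electrons, and it expected this mismatched pairing to put the barrier on the high side for its class. The forecaster assumed that bringing the two substituted ends next to each other would add to the barrier, and that it would also trim the energy released.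

Now you need an energy, and an energy needs a convention: barriers are counted from the separated molecules; unless something else is named they are given in electronic energy, in the gas phase, at ωB97M-V/def2-TZVP//B3LYP-D3(BJ)/def2-SVP. For this saddle point the calculation gives a barrier in electronic energy above the separated molecules at ωB97M-V/def2-TZVP//B3LYP-D3(BJ)/def2-SVP in the gas phase that comes to 18.9 kcal/mol. On the height of the climb, the blind forecast of 22.0 kcal/mol for the barrier in electronic energy above the separated molecules at ωB97M-V/def2-TZVP//B3LYP-D3(BJ)/def2-SVP in the gas phase was 3.1 kcal/mol too high. The product side comes with a -36.1 kcal/mol reaction energy in electronic energy between the separate, relaxed molecules of the two sides at ωB97M-V/def2-TZVP//B3LYP-D3(BJ)/def2-SVP in the gas phase. The blind forecast of -32.0 kcal/mol for the reaction energy in electronic energy between the separate, relaxed molecules of the two sides at ωB97M-V/def2-TZVP//B3LYP-D3(BJ)/def2-SVP in the gas phase was 4.1 kcal/mol too high.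

From where else can you count? The two partners form a complex on their way to the saddle point, and from that zero the optimised structures yield a barrier in electronic energy above the complex of the two partners at ωB97M-V/def2-TZVP//B3LYP-D3(BJ)/def2-SVP in the gas phase that comes to 23.9 kcal/mol.

And what do other levels make of the same geometries? Set side by side, the barrier in electronic energy above the separated molecules in the gas phase, always with the saddle point and the minima on both sides as optimised at B3LYP-D3(BJ)/def2-SVP, comes to 14.0 kcal/mol at B3LYP-D3(BJ)/def2-SVP, 12.7 kcal/mol at B3LYP-D3(BJ)/6-31G(d), 17.5 kcal/mol at B3LYP-D3(BJ)/def2-TZVP, 20.8 kcal/mol at M06-2X/def2-TZVP and 18.9 kcal/mol at ωB97M-V/def2-TZVP. Against the geometry's own level there are three shifts to note. With the other small basis, in electronic energy in the gas phase, the change from B3LYP-D3(BJ)/def2-SVP to B3LYP-D3(BJ)/6-31G(d)//B3LYP-D3(BJ)/def2-SVP lowers the barrier, counted from the separated molecules, by 1.3 kcal/mol. With the same functional, in electronic energy in the gas phase, the change from B3LYP-D3(BJ)/def2-SVP to B3LYP-D3(BJ)/def2-TZVP//B3LYP-D3(BJ)/def2-SVP raises the barrier, counted from the separated molecules, by 3.6 kcal/mol. With another functional, in electronic energy in the gas phase, the change from B3LYP-D3(BJ)/def2-SVP to M06-2X/def2-TZVP//B3LYP-D3(BJ)/def2-SVP raises the barrier, counted from the separated molecules, by 6.8 kcal/mol.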